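On seeing the two structures, the forecaster thought of a cycloaddition in which the three nitrogens of one molecule would add across the triple bond of the other. The drawn reaction is `N#CC[N:8]=[N+:6]=[N-:9].CS[C:7]#[CH:4]>>CS[c:7]1[n:8](CC#N)[n:6][n:9][cH:4]1`. Two bonds form, N8-C7 and N9-C4, and the product `CSc1cnnn1CC#N` holds a ring of five atoms. No bond breaks.

The forecaster reasoned that the cyanomethyl group on N8 should pull density out of the azide unit and bring its empty orbital down. It reasoned that the methylthio group on C7 should push density into the triple bond and bring its filled orbital up. The main flow of electrons was therefore expected to run from the alkyne toward the azide. The forecaster argued that sulfur's donation should enrich C4, and that N9 should be the end of the azide that takes electrons. The contact between N9 and C4 was therefore expected to be the tighter of the two at the saddle point, with the contact between N8 and C7 expected to stay wider.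

For the height of the barrier, the forecaster reasoned that additions of this kind should be sluggish when only heated. It expected an electronic barrier of middling size, and it expected the joining of two free molecules into one to add an entropic cost. The forecaster thought that the pairing of the two substituents should help somewhat, and that placing the methylthio group next to the substituted nitrogen should cost something back. Since the forming bonds were pictured as still long against their values in the ring, the forecaster concluded that the saddle point should come early.

What has to be known before any of this can be tested? To begin with, the names: partner A is `N#CC[N:8]=[N+:6]=[N-:9]`, which bears N6, N8 and N9, and partner B is `[CH:4]#[C:7]SC`, which bears C4 and C7. Then the course of the path, and here the path runs in one stage. At the transition state the reacting atoms form a ring of five atoms.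

How wide are the two gaps there? The optimised saddle point shows an N8-C7 distance of 2.24 Å at the transition state. The forecast of 2.35 Å for N8-C7 is 0.11 Å longer than the calculated value and counts as a hit. For scale, the same pair of atoms reaches an N8-C7 distance of 1.37 Å at the product end of the path. The other contact comes out as an N9-C4 distance of 2.13 Å at the transition state. On this second contact, the forecast of 2.15 Å for N9-C4 is 0.02 Å longer than the calculated value and counts as a hit. Its end value is an N9-C4 distance of 1.36 Å at the product end of the path.

A distance alone does not say how much of a bond is there, so a measure of bonding is needed. Its definition comes beforehand: the charges are IAO charges and the bond orders are of Wiberg's kind, in the IAO basis, at B3LYP-D3(BJ)/def2-SVP. By that measure, the bond order of N9-C4 at the transition state, 0.32, is larger than that of N8-C7, 0.25. Against the whole change that each bond has to go through, N8-C7 stands at 20% of its change in bond order at the transition state, and N9-C4 stands at 24% of its change in bond order. The calculation's own judgement on the pair is that at the transition state, N9-C4 and N8-C7 are about equally far along. The triple bond of partner B still has a bond order of 2.46 for C7-C4 at the transition state. As to where the saddle point lies on the path, the blind forecast that the transition state would be early holds: the saddle point is early.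

Which way do the orbitals point? In the computed orbital energies, the gap from the HOMO of partner B to the LUMO of partner A at B3LYP-D3(BJ)/def2-SVP, 4.6 eV, is smaller than the gap from the HOMO of partner A to the LUMO of partner B at B3LYP-D3(BJ)/def2-SVP, 7.8 eV. How much charge has crossed at the saddle point? The analysis leaves a net charge of -0.01 e on partner A at the transition state.

Now the energies, and a sceptic asks what kind they are and from where they are counted. The convention is this: the level is ωB97M-V/def2-TZVP//B3LYP-D3(BJ)/def2-SVP in the gas phase and the energies are given in free energy (low modes after Grimme, 1 M), unless something else is named; a barrier is counted from the separated molecules. What does it cost to bend each molecule into its shape at the saddle point? In the split into parts, the 18.3 kcal/mol of electronic energy to distort partner A, the 7.5 kcal/mol of electronic energy to distort partner B and the electronic interaction energy of -14.3 kcal/mol between them add up to the barrier of 11.5 kcal/mol in electronic energy above the separated molecules at B3LYP-D3(BJ)/def2-SVP in the gas phase.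

How far does the height depend on the method chosen? A scan over the functionals answers that: with the saddle point and the minima on both sides kept as optimised at B3LYP-D3(BJ)/def2-SVP, the barrier in free energy (low modes after Grimme, 1 M) above the separated molecules in the gas phase comes to 23.0 kcal/mol at B3LYP-D3(BJ)/def2-SVP, 26.0 kcal/mol at PBE0-D3(BJ)/def2-TZVP, 29.2 kcal/mol at ωB97X-D/6-311+G(d,p), 27.6 kcal/mol at ωB97X-D/def2-SVP and 29.0 kcal/mol at ωB97M-V/def2-TZVP. What lies on the far side is a -55.8 kcal/mol reaction energy in free energy (low modes after Grimme, 1 M) between the separate, relaxed molecules of the two sides at ωB97M-V/def2-TZVP//B3LYP-D3(BJ)/def2-SVP in the gas phase. The height to be judged is a 29.0 kcal/mol barrier in free energy (low modes after Grimme, 1 M) above the separated molecules at ωB97M-V/def2-TZVP//B3LYP-D3(BJ)/def2-SVP in the gas phase. The blind forecast of 28.0 kcal/mol for the barrier in free energy (low modes after Grimme, 1 M) above the separated molecules at ωB97M-V/def2-TZVP//B3LYP-D3(BJ)/def2-SVP in the gas phase lies 1.0 kcal/mol under the calculated value and counts as a hit.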